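`C[C:5](N)=[N+:7]=[CH-:2].[CH4:3]`

Start from the drawing and trust nothing beyond it. On C5 of `C[C:5](N)=[N+:7]=[CH-:2]` sit a methyl group and an amino group, and C5 is double-bonded to N7, the atom with the formal positive charge. Next to N7 stands C2, which carries one hydrogen and the formal negative charge. The partner, `[CH4:3]`, has no group to speak of: C3 and four hydrogens, H3 among them. The whole change as drawn is `C[C:5](N)=[N+:7]=[CH-:2].[CH4:3]>>C[CH:5](N)/[N:7]=[CH:2]\[CH3:3]`.

Check the right-hand side atom by atom. C5 now carries four neighbours: the methyl group, the amino group, N7 and the former H3. C2 keeps its one hydrogen and has C3 as a new neighbour, and C3 is left as a methyl group with three hydrogens. The formal charges on N7 and C2 are gone. So the list of changes can be read off: C3-C2 forms, C5-H3 forms, C3-H3 breaks, and C5-N7 drops to a single bond. H3 and C3 come from one partner, yet they land on two different atoms of the other, with N7 between those two atoms.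

That reading gives connections only. It gives no energy and no distance, and those must come from the calculation. Its conventions come next. Barriers are counted from the complex of the two partners; unless something else is named they are given in electronic energy, in the gas phase, at B3LYP-D3(BJ)/def2-SVP. By bond order is meant the Wiberg bond order in the IAO basis, by charge the IAO charge.

How far does H3 stand from C5, and C3 from C2, at the outset? 1% into the stretch of the path in which the bonds change, the electronic energy at B3LYP-D3(BJ)/def2-SVP in the gas phase stands at 21.7 kcal/mol above the complex of the two partners; C3-C2 is 2.62 Å long (bond order 0.04), C5-H3 is 1.83 Å long (0.06), C3-H3 is 1.10 Å long (0.92).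

A sceptic wants the height next: how high is the barrier? The calculation gives a barrier in electronic energy above the complex of the two partners at B3LYP-D3(BJ)/def2-SVP in the gas phase that comes to 45.2 kcal/mol. Beside it stands a barrier in electronic energy above the complex of the two partners at ωB97M-V/def2-TZVP//B3LYP-D3(BJ)/def2-SVP in the gas phase that comes to 47.2 kcal/mol.

Where does the transition state lie? The transition state comes at 34% of the stretch of the path in which the bonds change, and judged by how far the bond changes have come, the transition state is central. Along the path the bonds change in one stage.

What do C3-C2, C5-H3 and C3-H3 look like at that very point? 34% into the stretch of the path in which the bonds change, the electronic energy at B3LYP-D3(BJ)/def2-SVP in the gas phase stands at 45.2 kcal/mol above the complex of the two partners; C3-C2 is 2.41 Å long (bond order 0.35), C5-H3 is 1.34 Å long (0.47), C3-H3 is 1.41 Å long (0.48). At 34% of that stretch the path is not yet at its end: the energy there lies 84.3 kcal/mol above the minimum at the product end of the path. The calculation arrives at a -39.1 kcal/mol reaction energy in electronic energy between the minima at the two ends of the path at B3LYP-D3(BJ)/def2-SVP in the gas phase.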